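`N#Cc1cccc([C@:5]2(c3ccccc3)[CH2:3][C:8](=O)[O:7]2)c1`

C5 bears two aryl groups, a phenyl ring and a benzene ring with a cyano group meta to the point of attachment, and it stands at the centre of this reaction: `N#Cc1cccc([C@:5]2(c3ccccc3)[CH2:3][C:8](=O)[O:7]2)c1>>N#Cc1cccc([C:5](c2ccccc2)=[CH2:3])c1.O=[C:8]=[O:7]`.

The step drawn here, read from left to right, is a loss of carbon dioxide from a beta-lactone ([2+2] cycloreversion to an alkene).

What else stands at the reacting atoms? C5 carries no hydrogen: its four neighbours are the two aryl carbons, C3 and O7, and it is drawn as a stereocentre. C3 is a methylene group with two hydrogens, bonded to C5 and C8. C8 is the carbonyl carbon of the lactone: it is bonded to C3 and O7 and double-bonded to an oxygen that carries no label. O7 is singly bonded to C5 and C8.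

What ring does the reactant hold? Read round it, C5, C3, C8 and O7 close a four-membered ring, and the ester link of the lactone runs through O7 and C8. Both aryl groups are substituents on C5, outside this ring, and as drawn they and the cyano group keep all their bonds.

Which bonds change? Two ring bonds break: C3-C8 and C5-O7. The other two ring bonds, C3-C5 and O7-C8, are single bonds in the reactant. C3-C5 rises to a double bond, and O7-C8 rises to a double bond.

What is new on the product side? It holds two molecules: an alkene whose new double bond joins C5, now bearing the two aryl groups, to C3, now a terminal methylene carbon, and carbon dioxide, in which C8 bears two double-bonded oxygens, O7 and the unlabelled one.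

Counted from the reactant at its lowest located minimum; in this class one molecule passes through the saddle point; all at B3LYP-D3(BJ)/def2-SVP in the gas phase, the geometries and harmonic frequencies too. Added here is the change in zero-point energy, the energy that a molecule's vibrations keep even at absolute zero. 28.5 kcal/mol in electronic energy, 26.5 kcal/mol with zero-point energy: a correction of -2.0 kcal/mol. Over 170 counted reactions of the class: a median of -2.4 kcal/mol, -2.8 kcal/mol to -2.0 kcal/mol for four in five. What to try on a further reaction of the class: take off 2.4 kcal/mol, allow a margin of 0.4 kcal/mol; at least four cases in five stayed inside that. For this reaction the median correction gives 26.1 kcal/mol, the computed barrier 26.5 kcal/mol: a gap of 0.4 kcal/mol, inside the margin.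

How often such an estimate holds was counted on some computed cases of the class; for further cases it may hold less often.

B3LYP-D3(BJ)/def2-SVP puts this step's electronic barrier too low: on the same geometries ωB97M-V/def2-TZVP gives 36.0 kcal/mol.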